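Which bonds does the step `[CH:7]#[N+:3][S-:5].COC(=O)[C:4]#[C:2]c1ccccc1>>COC(=O)[c:4]1[s:5][n:3][cH:7][c:2]1-c1ccccc1` make and break, and how high is its barrier?

C7-C2 and S5-C4 have to be made, and no bond has to be broken outright: C7-N3 and C2-C4 stand as triple bonds in the reactants and as ring bonds in the product. Those four bonds are the whole of the change.

One reactant, `[CH:7]#[N+:3][S-:5]`, is a chain of three atoms, C7, N3 and S5 in a row. C7 carries one hydrogen, N3 carries the formal plus charge and S5 carries the formal minus charge. The other reactant, `COC(=O)[C:4]#[C:2]c1ccccc1`, has its triple bond between C4 and C2; C4 bears the ester group and C2 bears the phenyl group.

The two ends of the chain, C7 and S5, are the atoms that take new bonds, and N3 takes none. C7 goes to C2 and S5 goes to C4, so the phenyl group ends on the carbon beside C7 and the ester group ends on the carbon beside sulfur. The hydrogen stays on C7, and the drawn product carries neither formal charge.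

The product, `COC(=O)[c:4]1[s:5][n:3][cH:7][c:2]1-c1ccccc1`, is a five-membered ring with nitrogen and sulfur side by side. Going round it, one meets S5, N3, C7, C2, C4 and then S5 again. Every atom of the chain and both carbons of the triple bond are ring atoms there, and neither reactant loses an atom. Both new bonds belong to this one step, and what remains to ask is what that step costs.

No structure was relaxed in a solvent: each number there rests on single points at the gas-phase geometries and is set against the gas phase; energies are electronic, at B3LYP-D3(BJ)/def2-SVP, the barrier counted from the complex of the two partners; 0.5 kcal/mol or less counts as about the same.

The calculation finds a barrier of 12.8 kcal/mol in the gas phase.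

In the conductor-like model acetonitrile raises the barrier by 2.3 kcal/mol and toluene raises it by 1.2 kcal/mol.

In SMD acetonitrile raises the barrier by 2.4 kcal/mol and toluene raises it by 1.6 kcal/mol.

C4 keeps its ester group and C2 keeps its phenyl group in this step.

Which of the two continuum models is used, the conductor-like one or SMD, moves the barrier by no more than 0.5 kcal/mol for either solvent.

Charges are IAO charges.

The labelled atoms are C7, N3 and S5 of the three-atom chain and C2 and C4 of the triple bond, and at them C7-C2 and S5-C4 form, and C7-N3 and C2-C4 lose bond order.

Signs aside, the labelled atoms bear 0.14 e more charge at the transition state than at the reactant end of the path.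

Of every 100 steps computed alike whose labelled atoms bear over 0.10 e more charge, signs aside, at the transition state, acetonitrile in the conductor-like model lowers the barrier in 62, leaves it about the same in 21 and raises it in 17: this step is one of the 17 with the higher barrier; in SMD acetonitrile raises this step's barrier.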